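`Cl[C:1]1=[CH:4][CH2:7][CH2:6][CH:2]=[CH:5]1.N#C/[CH:11]=[CH:8]/C#N`

Bonds H7-C11 and H6-C8 are to be made and bonds H7-C7 and C6-H6 are to be broken in this reaction: `Cl[C:1]1=[CH:4][CH2:7][CH2:6][CH:2]=[CH:5]1.N#C/[CH:11]=[CH:8]/C#N>>Cl[c:1]1[cH:4][cH:7][cH:6][cH:2][cH:5]1.N#C[CH2:11][CH2:8]C#N`. As drawn, from left to right, this step is a transfer of two hydrogens from a dihydroarene to an alkene, drawn as one step.

What are the two molecules on the left? The hydrogens come from `Cl[C:1]1=[CH:4][CH2:7][CH2:6][CH:2]=[CH:5]1`, a six-membered carbon ring with one chlorine on it. The ring runs C1, C4, C7, C6, C2, C5 and back to C1. Two double bonds are drawn in it, C1-C4 and C2-C5, and the single bond C5-C1 joins them. The hydrogens go to `N#C/[CH:11]=[CH:8]/C#N`, which has one carbon-carbon double bond, C11-C8, with a cyano group on each of its two carbons, drawn trans.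

What sits at the reacting atoms? C7 and C6 are the two saturated ring carbons, and they are bonded to each other. C7 bears H7 and another hydrogen and is joined to C4. C6 bears H6 and another hydrogen and is joined to C2. The chlorine stands on C1, two ring bonds from C7 and three from C6, so these two carbons differ as drawn. C11 and C8 each bear one hydrogen and one cyano group.

Which atom receives which hydrogen? H7-C7 breaks and H7-C11 forms. C6-H6 breaks and H6-C8 forms.

What becomes of the bonds between the heavy atoms? C11-C8 drops to a single bond. In the ring, C7-C6, C7-C4, C6-C2 and C5-C1 gain double-bond character, and C2-C5 and C1-C4, drawn double on the left, drop to ring bonds of a benzene ring.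

What is new on the right? The ring is now that of chlorobenzene, with one hydrogen on each of C7 and C6. In succinonitrile, C11 and C8 each bear two hydrogens beside their cyano group.

Counted from the separated molecules; in this class two molecules meet at the saddle point; all at B3LYP-D3(BJ)/def2-SVP, geometries and harmonic frequencies too, as ideal gases at 298.15 K and 1 atm each. The Gibbs free energy of activation is the electronic barrier plus the changes in zero-point energy and thermal enthalpy, plus the entropy term, which is minus the temperature times the change in entropy. This reaction's barrier: 19.6 kcal/mol in electronic energy, 28.3 kcal/mol in free energy; the correction is +8.7 kcal/mol. By itself the entropy term is +12.4 kcal/mol: two molecules that moved freely are one unit at the saddle point, and that motion is now vibration. Over 33 counted reactions of the class: a median of +8.8 kcal/mol, +8.5 kcal/mol to +9.8 kcal/mol for four in five; here it lies inside that range. For a further reaction of the class: its electronic barrier plus 8.8 kcal/mol, margin 1.0 kcal/mol: enough in at least four of five counted reactions. Here: 28.4 kcal/mol by the sum, 28.3 kcal/mol by the calculation: 0.1 kcal/mol apart, inside the margin. This step's electronic barrier is better taken from ωB97M-V/def2-TZVP, which on the same geometries gives 30.5 kcal/mol.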